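`C[CH:8]=[C:7]=O.C1CC([CH:4]=[O:9])C1`

Bonds to make and change: C8-C4 forms, C7-O9 forms, C8-C7 drops to a single bond, and C4-O9 drops to a single bond. Two bonds form here and none breaks outright. The whole reaction as drawn: `C[CH:8]=[C:7]=O.C1CC([CH:4]=[O:9])C1>>C[C@@H:8]1[C:7](=O)[O:9][C@H:4]1C1CCC1`.

Partner one is methylketene, `C[CH:8]=[C:7]=O`. C7 is the central ketene carbon: it carries the unlabelled oxygen on one side and is doubly bonded to C8 on the other. C8 is the end carbon, and it bears one hydrogen and one methyl group.

Partner two is cyclobutanecarbaldehyde, `C1CC([CH:4]=[O:9])C1`. C4 is the formyl carbon, O9 is its oxygen, and C4 also bears one hydrogen and a cyclobutyl group, attached through a ring carbon. The cyclobutane ring itself has four carbons, and none of its bonds appears in the list of changes.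

Product: `C[C@@H:8]1[C:7](=O)[O:9][C@H:4]1C1CCC1`. Its new ring has four atoms and is a lactone, an oxetanone. Walking around that ring from the carbonyl carbon gives C7, O9, C4, C8, and back to C7. C7 is now the lactone carbonyl carbon and keeps the oxygen it brought from the ketene as its carbonyl oxygen. O9 is now the ring oxygen, bonded to C7 on one side and C4 on the other. C4 keeps its hydrogen and its cyclobutyl group, and it sits between O9 and C8. C8 keeps its hydrogen and its methyl group, and it sits between C4 and C7. The methyl and cyclobutyl groups therefore end up on neighbouring ring carbons. C8 and C4 are both stereocentres in the drawn product, each with its configuration specified.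

A card of this reaction's class is counted over 36 reactions that we have computed ourselves, each with a path that joins its two ends; each is, as drawn, a [2+2] cycloaddition of a ketene with a carbonyl compound to a beta-lactone; all of them pair a monosubstituted ketene with an aliphatic aldehyde, and vary in the group on the ketene's end carbon and in the group that bears the formyl group. At ωB97M-V/def2-TZVP//B3LYP-D3(BJ)/def2-SVP in the gas phase, all energies are electronic; a barrier counts from the separated molecules. The card's median barrier is 17.1 kcal/mol, and eight of ten of its barriers lie between 11.7 kcal/mol and 22.3 kcal/mol. Tried on its own members, each left out in turn, the median of the others misses the calculated barrier by 3.3 kcal/mol on the mean; 44% of these estimates lie within two kcal/mol. This reaction's own estimate, made without it, is 17.0 kcal/mol. The calculation gives a barrier of 22.0 kcal/mol. Among the card's barriers this one lies inside the span that holds eight of ten. The estimate came out 5.0 kcal/mol too low, a miss larger than the card's mean error of 3.3 kcal/mol. At the saddle point, for C8-C4 eight of ten of the card's reactions have 2.17 Å to 2.48 Å, the card estimates 2.29 Å, and the calculation gives 2.44 Å; for C7-O9 eight of ten of the card's reactions have 1.66 Å to 1.99 Å, the card estimates 1.88 Å, and the calculation gives 1.67 Å. As judged by how far its bonds have changed, the saddle point is central.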